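Take this step as it stands on the board, and start with what sits on the reacting atoms: `C[C:7](=[O:5])[C:4](C(F)(F)F)=[C:9]=[O:2].[CH:3]#[CH:8]>>C[c:7]1[o:5][cH:3][cH:8][c:9](=[O:2])[c:4]1C(F)(F)F`. What do you see on C7? A methyl group, and O5 as its carbonyl oxygen. Next to C7 stands C4, and C4 bears the trifluoromethyl group. C4 is joined to C7 by a single bond and to C9 by a double bond. C9 is the ketene carbon: it carries O2 and no further substituent. And on the other reactant? Look at `[CH:3]#[CH:8]`: C3 and C8 are joined by a triple bond, and each of them carries one hydrogen. The two alkyne carbons bear the same thing, and the labels alone tell them apart. So both substituents of this step, the methyl group on C7 and the trifluoromethyl group on C4, stand in the one reactant, `CC(=O)C(=C=O)C(F)(F)F`.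

As drawn, from left to right, this step is a [4+2] cycloaddition of an alpha-oxoketene with an alkyne to a 4H-pyran-4-one.

Which bonds have to change? Two bonds form. O5-C3 is a new bond, from the carbonyl oxygen to one alkyne carbon. C9-C8 is the other new bond, from the ketene carbon to the other alkyne carbon. Does anything break? As drawn, no bond breaks and no atom leaves; all the atoms of the two reactants end up in the one product. The remaining changes fall on bonds that are already there. O5-C7 drops to a single bond. C7-C4 rises to a double bond. C4-C9 drops to a single bond. C3-C8 drops from a triple to a double bond. C9 and O2 are drawn with a double bond on both sides of the arrow.

Now walk round the product, `C[c:7]1[o:5][cH:3][cH:8][c:9](=[O:2])[c:4]1C(F)(F)F`. Start at C7 and go on to O5, C3, C8, C9 and C4, and you are back at C7: a six-membered ring with O5 as its one ring oxygen. The methyl group is still on C7, and the trifluoromethyl group is still on C4. O2 stands outside the ring, on C9, and C3 and C8 each keep their hydrogen.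

So you have both ends of the path. Where between them does the saddle point stand?

How far a bond has come means the share that it has made of its change in Wiberg bond order between the path's two ends; energies are electronic, at B3LYP-D3(BJ)/def2-SVP, in the gas phase, counted from the complex of the two partners. This step's barrier is 20.1 kcal/mol and its reaction energy -58.5 kcal/mol. At the saddle point O5-C3 measures 2.19 Å (bond order 0.19) and C9-C8 measures 2.06 Å (bond order 0.34). At the saddle point the two forming bonds have come 24% of their way on the mean; its class, 244 steps computed alike, has a median of 24%, with eight of ten from 15% to 27%: this step lies inside that span. Halved at the median of their reaction energies, -58.4 kcal/mol, these steps show a median of 23% at the saddle points of the more downhill half and of 25% in the other half: in this class the bonds have come less far at the saddle points of the more downhill steps; this step is of the more downhill half. Beside two other classes computed alike, from the most downhill on, each with its median reaction energy and the median of how far the bonds have come at its saddle points: this step's class, 244 steps: -58.4 kcal/mol, 24%; a 1,3-dipolar cycloaddition of a nitrile oxide to an imine, 35 steps: -33.2 kcal/mol, 24%; a sulfoxide syn elimination, 65 steps: +1.2 kcal/mol, 50%. Of every 100 steps of this step's class 0 have the bond in O5-C3's place further along at the saddle point, 67 the one in C9-C8's place, and in 33 the two are level or no call can be made; in this step C9-C8 is the further along. A next step of this step's class has 9 points to allow for around the class's median: eight of ten or more of its steps keep within that; less far the more downhill that next step is. At the more reliable ωB97M-V/def2-TZVP the median reaction energy for the sulfoxide syn elimination would be about +10 kcal/mol in place of +1.2 kcal/mol.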